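What happens to the ring in `N#Cc1cccc(-[c:4]2[n:3][n:6][n:2](-c3ccccc3)[n:9]2)c1>>N#Cc1cccc([C:4]#[N+:9][N-:2]c2ccccc2)c1.[N:3]#[N:6]`, and how high is the barrier?

Start with the groups on the ring, read straight from the drawing. C4 is the one carbon of the ring, and it carries a phenyl ring with a cyano group in the meta position. N2 carries a phenyl group. The other three ring atoms, N3, N6 and N9, carry no substituent. Now walk round the ring: from C4 to N3, on to N6, on to N2, on to N9 and back to C4. That makes a ring of five atoms, four of them nitrogen. N9 is bonded to both substituted atoms, and the pair N3 and N6 links them along the other side.

Now look across the arrow. The right side shows two species. One is molecular nitrogen, `[N:3]#[N:6]`, built from N3 and N6. The other is the open chain `N#Cc1cccc([C:4]#[N+:9][N-:2]c2ccccc2)c1`, a nitrile imine, with C4 joined to N9 and N9 joined to N2. Both substituents stay where they were: the cyano-bearing phenyl ring on C4, the phenyl group on N2. In this chain C4 is drawn with a triple bond to N9, N9 bears a formal positive charge and N2 a formal negative charge.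

Counting bonds gives the work the step has to do. Two ring bonds break: C4-N3 and N2-N6. Each of them joins a substituted atom to the pair N3 and N6, so that pair leaves as a unit. C4-N9 is a ring bond in the reactant and a triple bond in the chain; N6-N3 is a ring bond in the reactant and the triple bond of molecular nitrogen. The cyano group and both phenyl rings take no part: none of their bonds changes in the drawing.

That leaves one question the drawing cannot answer, the height of the saddle point between the two sides of the arrow.

Each number in a solvent rests on single points at the gas-phase geometries, in electronic energy at B3LYP-D3(BJ)/def2-SVP, and is set against the gas phase; the barrier is counted from the minimum at the reactant end of the path; up to 0.5 kcal/mol counts as about the same. The calculation finds a barrier of 39.6 kcal/mol in the gas phase. In acetonitrile the conductor-like model raises the barrier by 1.2 kcal/mol and SMD raises it by 2.2 kcal/mol. In toluene the conductor-like model raises the barrier by 0.7 kcal/mol and SMD raises it by 1.7 kcal/mol. Between the two solvents in the conductor-like model the barrier differs by 0.5 kcal/mol, which counts as about the same. The charges are IAO charges. The labelled atoms are the ring atoms C4, N3, N6, N2 and N9 as drawn, at which C4-N3 and N2-N6 break and C4-N9 and N6-N3 become the triple bonds of the products. At the transition state the labelled atoms bear 0.56 e less charge, signs aside, than at the reactant end of the path. Of every 100 steps computed alike whose labelled atoms bear over 0.10 e less charge, signs aside, at the transition state, acetonitrile in the conductor-like model lowers the barrier in 31, leaves it about the same in 36 and raises it in 33: this step is one of the 33 with the higher barrier; in SMD acetonitrile raises this step's barrier.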